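`C[C:3](N)=[O:9].N[N:1](N)[CH3:2]`

Two bonds have to be made, N1-C3 and C2-O9, and one has to be broken, C2-N1, in the step `C[C:3](N)=[O:9].N[N:1](N)[CH3:2]>>C[C:3](N)([O:9][CH3:2])[N:1](N)N`. The steps of its class are taken from two public data sets and computed anew: those in which the same pattern of bonds between the same elements forms, breaks and changes in order.

One of the two molecules is acetamide, `C[C:3](N)=[O:9]`. Its carbonyl carbon C3 carries a methyl group and an amino group and is double-bonded to the oxygen O9. The other molecule, `[CH3:2][N:1](N)N`, is a chain of three nitrogen atoms. Its central atom N1 has three neighbours, all joined by single bonds: the two terminal amino groups and the methyl carbon C2, whose only other neighbours are its hydrogens. Neither molecule carries a formal charge, and neither contains a ring as drawn.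

The four reacting atoms are therefore two carbons, one nitrogen and one oxygen, and the bonds to hydrogen stay as drawn. The methyl group on C3 and the amino group on C3 are bystanders in the drawn change, and so are the two amino groups on N1. C2-N1 breaks, which takes the methyl carbon away from the central nitrogen. C2-O9 forms, N1-C3 forms, and C3-O9 drops to a single bond. At the saddle point the reacting atoms form a ring of four atoms, running from C2 through N1, C3 and O9 back to C2.

In the product, `[CH3:2][O:9][C:3](C)(N)[N:1](N)N`, C3 bears four single bonds, to its methyl group, its amino group, O9 and N1; O9 belongs to a methoxy group, with C2 as its methyl carbon; and N1 bears C3 and its two amino groups.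

On geometries from B3LYP-D3(BJ)/def2-SVP throughout: electronic energies in the gas phase, with barriers from the separated molecules. At B3LYP/def2-SVP this step's barrier is 80.0 kcal/mol, at B3LYP-D3(BJ)/def2-SVP 72.4 kcal/mol: a move by -7.6 kcal/mol. Eight of ten of the 121 steps of its class computed alike show a move between -7.3 kcal/mol and -4.1 kcal/mol, with a median of -5.4 kcal/mol: this step lies under the lower end of that span. A next step of this class computed alike: its barrier at B3LYP/def2-SVP plus the class's median, give or take 1.9 kcal/mol, is what to expect at B3LYP-D3(BJ)/def2-SVP: it held in eight of ten or more of these steps. This step's own sum, 74.6 kcal/mol, misses its barrier at B3LYP-D3(BJ)/def2-SVP by 2.2 kcal/mol: more than the allowance; without the median added the miss is 7.6 kcal/mol; this step is one of the 121 steps counted.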